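`C[C:9](=O)[CH2:1][CH2:3]C(N)O`

A ketone carbonyl at C9 and two methylene carbons, C1 next to it and C3 beyond that, stand at the reacting end of this molecule, drawn with its products as `C[C:9](=O)[CH2:1][CH2:3]C(N)O>>NC(O)[CH:3]=[CH2:1].C[CH:9]=O`. In this step a carbon-hydrogen bond forms, a carbon-carbon bond breaks, a carbon-hydrogen bond breaks and a carbon-carbon single bond becomes a double bond; the steps of its class, steps that start from one molecule, taken from two public data sets and computed anew, all share this pattern of bonds between the same elements. Of a structure only the changing bonds, and which of them have an atom in common, decide on membership; 10 non-hydrogen atoms is the largest member's size.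

What does each reacting atom carry in the reactant? The reactant is an open chain of five carbons with no ring. C9 is the carbonyl carbon: it bears a doubly bonded oxygen and a methyl group, and its third neighbour is C1. C1 is a methylene carbon joined to C9 and C3. C3 is also a methylene carbon, and H3 is one of its two hydrogens. Its other carbon neighbour, at the far end of the chain, carries both an amino group and a hydroxyl group.

Which bonds change, and what do they make? C1-C9 breaks, and the chain parts into two molecules. C9-H3 forms, which makes C9 an aldehyde carbon bearing H3. C3-H3 breaks and C3-C1 rises to a double bond, giving a terminal alkene with C1 as its methylene end.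

What shape do the reacting atoms take at the saddle point? There C9, C1, C3 and H3 form a ring of four atoms.

Both barriers are electronic energies in the gas phase, counted from the minimum at the reactant end of the path, on geometries from B3LYP-D3(BJ)/def2-SVP. At B3LYP/def2-SVP this step's barrier is 76.3 kcal/mol, at B3LYP-D3(BJ)/def2-SVP 75.7 kcal/mol: a move by -0.6 kcal/mol. Of its class 309 steps are computed alike: for them that move has a median of -0.2 kcal/mol, and eight of ten lie between -0.6 kcal/mol and +0.3 kcal/mol: this step lies at the lower edge of that span. The class's median move is small, -0.2 kcal/mol, so it is the allowance that counts; the barrier at B3LYP-D3(BJ)/def2-SVP of a next step computed alike is estimated by its barrier at B3LYP/def2-SVP with the class's median added, give or take 0.5 kcal/mol: of the steps counted, eight of ten or more bear that out. This step's own barriers, 76.3 kcal/mol at B3LYP/def2-SVP and 75.7 kcal/mol at B3LYP-D3(BJ)/def2-SVP, differ by 0.6 kcal/mol; adding the median gives 76.1 kcal/mol and leaves 0.4 kcal/mol: within the allowance. This step is one of the 309 steps counted.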